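The reaction as drawn is `c12c(c(NC(=O)c3ccc(cc3)-[c:1]3[n:11][n:3][c:2]([n:4][n:10]3)C)ncn1)nn(C[C@H](O)CO)n2.C1[CH:8]=[CH:9]C1>>c1cc([C@@:1]23[N:10]=[N:4][C@:2](C)([N:3]=[N:11]3)[C@H:8]3CC[C@H:9]32)ccc1C(=O)Nc1c2c(nn(n2)C[C@@H](CO)O)ncn1`.

What do the structures hold? The substrate contains a six-membered ring of four nitrogens and two carbons. C1 carries the aryl group with the amide, and C2 carries a methyl group. The cyclobutene is a four-membered ring with one double bond, C9-C8.

What must change between the two sides? Two bonds form, C1-C9 and C2-C8. In the product C9-C8 is a single bond. N11-C1, C1-N10, C2-N3 and C2-N4 are single bonds there as well, while N3-N11 and N10-N4 are double bonds. In kind, the step is a cycloaddition of an alkene to a tetrazine, as far as the bicycle that still holds nitrogen.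

What would somebody reason from these drawings? The forecaster was given the structures, the changing bonds, the method and the questions, and no number. The forecaster pictured the substrate as the electron-poor partner and the cyclobutene as the electron-rich one. The forecaster reasoned that the tetrazine ring would have a very low acceptor orbital and would distort readily into a boat. The forecaster argued that C8 and C9 would pyramidalize at a lower cost than the carbons of a plain cis alkene. The forecaster also judged that the cyclobutene would be less activated than cyclopropene or a trans-cyclooctene. The methyl group on C2 was thought to donate slightly and to raise the barrier mildly. The amide-bearing aryl group on C1 was expected to lower the acceptor orbital a little. Dispersion contact between the partners was expected to help as well.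

What would the forecaster look for in the bonds? The forecaster assumed an early transition state with both forming bonds long. The forecaster reasoned that an unsymmetrical tetrazine would give slight asynchrony. The forecaster thought that C2 would be the easier carbon to reach. The forecaster also reasoned that density developing at C1 could spread into the aryl ring. It therefore expected C2-C8 to be somewhat shorter than C1-C9.

Now the energies. A neural network potential named OrbMol v2 produced energies and coordinates. The potential stands in for ωB97M-V/def2-TZVPD. A small network trained on similar steps at the potential's target DFT level corrected geometries and energies alike. Barriers are counted from the isolated molecules, in gas-phase electronic energy.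

How do the two sides compare? The step as drawn comes with a -29.8 kcal/mol reaction energy between the separate, relaxed molecules of the two sides.

What is the barrier? The computation shows a barrier that comes to 8.8 kcal/mol. The blind forecast of 11.0 kcal/mol for the barrier was 2.2 kcal/mol too high. A single initial conformer underlies the barrier.

Which way does charge go between the partners? Bond orders (Wiberg) and charges stem from GFN2-xTB. The substrate has taken up electron density at the saddle point, and the cyclobutene has given up electron density at the saddle point.

What do the bonds look like at the transition state? The new bonds carry a C1-C9 bond order of 0.28 at the transition state and a C2-C8 bond order of 0.31. The bond between the alkene carbons stands with a C9-C8 bond order of 1.52. Around C1 the ring has an N11-C1 bond order of 1.23 and a C1-N10 bond order of 1.24. Around C2 it has a C2-N3 bond order of 1.23 and a C2-N4 bond order of 1.23. The two nitrogen-nitrogen bonds come out with an N3-N11 bond order of 1.54 and an N10-N4 bond order of 1.54.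

And the distances? The optimised product has C1-C9 at 1.55 Å at the product end and a C2-C8 distance of 1.54 Å at the product end of the path. The saddle point has a C1-C9 length of 2.18 Å. The guess of 2.27 Å for C1-C9 proved 0.09 Å too long. The other new bond appears in the computed structure with C2-C8 measuring 2.12 Å in the transition state. The forecast of 2.20 Å for C2-C8 lay 0.08 Å too long.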